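I start with the drawing. The amino member is `C[CH2:7][OH:2].N[C:1]#[N:3]>>C[CH:7]=[O:2].N/[CH:1]=[N:3]/[H]`. The methyl member is `C[CH2:7][OH:2].C[C:1]#[N:3]>>C[CH:7]=[O:2].C/[CH:1]=[N:3]/[H]`. The alcohol is `CCO` in both. The nitrile partner is `[N:3]#[C:1]N` or `C[C:1]#[N:3]`. The varied group sits directly on C1, an atom that takes on a new bond. It is one atom away from N3.

I list the events. C1-H7 forms. N3-H2 forms. C7-H7 breaks. O2-H2 breaks. The reacting atoms make a ring of six.

What would one expect from the structures alone? The forecaster reasoned that the amino group pushes its lone pair toward the nitrile carbon and nitrogen. It reasoned that this would leave the carbon unwilling to accept the incoming hydrogen. The forecaster thought that the methyl group is a weak donor, so that its nitrile carbon should accept the hydrogen more readily. A more basic nitrogen might help the proton move, but the forecaster judged the transfer to carbon to be the harder part. It also thought that the amino partner could bind the alcohol in the complex, which would add to the climb. The methyl case was expected to have the lower barrier by a clear margin.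

Now I need energies. A word on convention: what follows is electronic energy at ωB97M-V/def2-TZVP on geometries from B3LYP-D3(BJ)/def2-SVP in the gas phase wherever nothing else is named, with each barrier counted from the complex of the two partners. For the pair, the calculation finds that the barrier in electronic energy above the complex of the two partners at ωB97M-V/def2-TZVP//B3LYP-D3(BJ)/def2-SVP in the gas phase of the amino member lies 4.6 kcal/mol below that of the methyl member. On the order of the two barriers: the blind forecast that the methyl member would have the lower barrier does not hold: the barrier in electronic energy above the complex of the two partners at ωB97M-V/def2-TZVP//B3LYP-D3(BJ)/def2-SVP in the gas phase for the amino member, 39.6 kcal/mol, is lower than that for the methyl member, 44.2 kcal/mol. On the size of the gap: the blind forecast of 3.0 kcal/mol for the gap by which the methyl member would lie below the other, both barriers taken in electronic energy above the complex of the two partners at ωB97M-V/def2-TZVP//B3LYP-D3(BJ)/def2-SVP in the gas phase, came out 7.6 kcal/mol too large.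

Next I look at the two transition states. For what comes now, by bond order is meant the Wiberg bond order in the IAO basis, at B3LYP-D3(BJ)/def2-SVP. The group stands on C1. I ask about the bond to C1: the share of its change in bond order that H7-C1 has made at the transition state of the methyl member, 48%, and the share of its change in bond order that C1-H7 has made at the transition state of the amino member, 44%, are about the same. Its partner on the alcohol side comes next: the share of its change in bond order that C7-H7 has made at the transition state of the methyl member, 49%, and that at the transition state of the amino member, 45%, are about the same. Within the amino member, C7-H7 and C1-H7 are about equally far along at the transition state of the amino member. Within the methyl member, C7-H7 and H7-C1 are about equally far along at the transition state of the methyl member. Then the proton at N3: the share of its change in bond order that N3-H2 has made at the transition state of the methyl member, 51%, and that at the transition state of the amino member, 47%, are about the same. At O2, the share of its change in bond order that O2-H2 has made at the transition state of the methyl member, 52%, and that at the transition state of the amino member, 49%, are about the same. Averaged over the four bonds, the mean share of their change in bond order that the four forming and breaking bonds have made at the transition state of the methyl member, 50%, and that at the transition state of the amino member, 46%, are about the same. As for position, the transition state is central in both members. On evenness, the synchronicity at the transition state of the methyl member, 0.98, and that at the transition state of the amino member, 0.97, are about the same. Where does the step end? By the calculation, the reaction energy in electronic energy between the minima at the two ends of the path at ωB97M-V/def2-TZVP//B3LYP-D3(BJ)/def2-SVP in the gas phase for the amino member, -5.2 kcal/mol, is lower than that for the methyl member, 8.2 kcal/mol.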